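Two bonds have to be made in `CC(=O)[N-:7]/[N+:3](C)=[N:5]/C.O=[N+]([O-])[CH:2]=[CH2:6]>>CC(=O)[N:7]1[N:3](C)[N:5](C)[C@H:2]([N+](=O)[O-])[CH2:6]1`: N5-C2 and N7-C6. No bond is drawn as breaking outright. N5-N3 drops to a single bond, and C2-C6 drops to a single bond.

The step drawn here, read from left to right, is a 1,3-dipolar cycloaddition of an azimine to an alkene.

The azimine `C/[N:5]=[N+:3](\C)[N-:7]C(C)=O` is a chain of three nitrogens. N7 bears the acetyl group and a formal negative charge, N3 bears a methyl group and a formal positive charge, and N5, double-bonded to N3, bears the other methyl group. The alkene `[CH2:6]=[CH:2][N+](=O)[O-]` has the nitro group on C2, and C6 is its methylene end. The two ends of the nitrogen chain are the atoms that take up the alkene: N5 joins C2, and N7 joins C6.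

The drawn product `CC(=O)[N:7]1[CH2:6][C@@H:2]([N+](=O)[O-])[N:5](C)[N:3]1C` holds a five-membered ring of three nitrogens and two carbons. Read around the ring, the atoms run N7, N3, N5, C2, C6 and back to N7. The acetyl group stays on N7, the nitro group on C2, and each methyl group on its nitrogen. N7 and N3 carry no formal charge in that product.

Along the path, two kinds of number matter, energies and bond data. For the energies, energies are given in electronic energy at B3LYP-D3(BJ)/def2-SVP in the gas phase and a barrier is counted from the complex of the two partners, unless something else is named. For the bonds, by bond order is meant the Wiberg bond order in the IAO basis, by charge the IAO charge. The atoms to look at are N5 with C2 and N7 with C6. 1% of the way along the stretch of the path in which the bonds change, the electronic energy at B3LYP-D3(BJ)/def2-SVP in the gas phase lies 1.1 kcal/mol above the complex of the two partners; N5-C2 measures 2.77 Å (bond order 0.05), N7-C6 measures 2.40 Å (0.14).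

How high is the barrier of this step? The calculation gives a barrier of 4.8 kcal/mol at B3LYP-D3(BJ)/def2-SVP in the gas phase, in electronic energy, above the complex of the two partners. Beside it stands a barrier of 8.3 kcal/mol at ωB97M-V/def2-TZVP//B3LYP-D3(BJ)/def2-SVP in the gas phase, in electronic energy, above the complex of the two partners.

Do N5-C2 and N7-C6 change together, or one after the other? Along the path N5-C2 lags behind N7-C6. Counted bond by bond, N7-C6 reaches half of its change at 33% of the stretch of the path in which the bonds change, and N5-C2 reaches half of its change at 77% of that stretch. The path runs in two stages through a single transition state, with no minimum between them.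

Where does the transition state lie? The transition state lies at 31% of the stretch of the path in which the bonds change. The two forming bonds have made 29% of their change in bond order at the transition state, on average: by that measure (under 40% early, over 60% late) it is early; where it lies on the way, in per cent of the stretch, is another measure. At the transition state, N7-C6 is further along than N5-C2. The transition state of this step has the endo shape, with the nitro group as the reference group. The bonds to read at this point are N5-C2 and N7-C6. 31% of the way along the stretch of the path in which the bonds change, the electronic energy at B3LYP-D3(BJ)/def2-SVP in the gas phase lies 4.8 kcal/mol above the complex of the two partners; N5-C2 measures 2.56 Å (bond order 0.15), N7-C6 measures 1.91 Å (0.48).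

The point at 31% of that stretch is not the path's end: its energy stands 34.5 kcal/mol above the minimum at the product end of the path. The whole step has a reaction energy of -29.7 kcal/mol at B3LYP-D3(BJ)/def2-SVP in the gas phase, in electronic energy, between the minima at the two ends of the path.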